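The drawing `C[C:7]1=[CH:4][CH:6]=[C:3](C(F)(F)F)[CH2:5][CH2:1]1.C[C:13]#[C:11]C>>C[c:7]1[cH:4][cH:6][c:3](C(F)(F)F)[cH:5][cH:1]1.C/[CH:13]=[CH:11]\C` already tells which groups flank the reacting atoms. Partner A is `C[C:7]1=[CH:4][CH:6]=[C:3](C(F)(F)F)[CH2:5][CH2:1]1`, which bears C1, C3, C4, C5, C6, C7, H1 and H5, and partner B is `C[C:13]#[C:11]C`, which bears C11 and C13. In partner A the two hydrogens that move, H5 and H1, sit on the neighbouring ring carbons C5 and C1. C5 is bonded to C3, which carries the trifluoromethyl group; C1 is bonded to C7, which carries a methyl group. In partner B, C11 and C13 are joined by the triple bond, and each carries a methyl group. As drawn, from left to right, this step is a transfer of two hydrogens from a cyclohexadiene to an alkyne, drawn as one step. The step pairs H5 with C13 and H1 with C11: two bonds form, H5-C13 and H1-C11, and two break, H5-C5 and C1-H1.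

Several questions stay open at this point. Do the hydrogens travel in one stage or in separate ones? How far has each of the four bonds come at the saddle point, and does the side bearing the trifluoromethyl group differ from the side bearing the methyl group? Which partner gives up electrons?

In the calculation, the path has a single stage, and along the path H1-C11 and H5-C13 change together. The bonds that break start from H5-C5 measuring 1.11 Å at the reactant end of the path and C1-H1 measuring 1.10 Å. The optimised saddle point has lengths of 1.48 Å for H5-C13 and 1.47 Å for H1-C11 and 1.26 Å for H5-C5 and 1.28 Å for C1-H1 at the transition state. The charges are IAO charges and the bond orders are of Wiberg's kind, in the IAO basis, at B3LYP-D3(BJ)/def2-SVP. For the two sides of the ring, the bond order of H5-C5 at the transition state, 0.59, and that of C1-H1, 0.57, are about the same, and the bond order of H5-C13 at the transition state, 0.33, and that of H1-C11, 0.34, are about the same. At the transition state, H5-C13, H1-C11, H5-C5 and C1-H1 are about equally far along, and the four forming and breaking bonds have made 37% of their change in bond order on average at the transition state. As to its place on the path, the saddle point is early. The direction of electron flow is also settled: partner A has given up 0.05 e of charge at the transition state, and partner B has taken up 0.05 e of charge at the transition state.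

How high is the climb to this structure? For the energies, unless the sentence names something else, read every energy as electronic energy at ωB97M-V/def2-TZVP on geometries from B3LYP-D3(BJ)/def2-SVP in the gas phase and every barrier as measured from the complex of the two partners. The step has to pass a barrier that comes to 40.7 kcal/mol in electronic energy above the complex of the two partners at ωB97M-V/def2-TZVP//B3LYP-D3(BJ)/def2-SVP in the gas phase. What does it cost to bend each partner into its shape at the saddle point? Here, the electronic distortion energy of partner A at B3LYP-D3(BJ)/def2-SVP in the gas phase, 28.5 kcal/mol, is larger than that of partner B, 17.1 kcal/mol. Against this cost stands an electronic interaction energy of -21.0 kcal/mol between the two distorted partners at the transition state at B3LYP-D3(BJ)/def2-SVP in the gas phase. And where does the step end? It closes with a reaction energy that comes to -39.7 kcal/mol in electronic energy between the minima at the two ends of the path at ωB97M-V/def2-TZVP//B3LYP-D3(BJ)/def2-SVP in the gas phase.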